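The methyl member: `CC(C)[C:1](C)=[C:6]=O.C[CH:5]=[O:7]>>CC(C)[C@@:1]1(C)[C:6](=O)[O:7][C@H:5]1C`. The methoxymethyl member: `CC(C)[C:1](C)=[C:6]=O.COC[CH:5]=[O:7]>>COC[C@@H:5]1[C@:1](C)(C(C)C)[C:6](=O)[O:7]1`.

The pair shown is made of two reactions of a single class: from left to right as drawn, a [2+2] cycloaddition of a ketene with a carbonyl compound to a beta-lactone each time.

One change separates the two: the group on C5 is a methyl group in the methyl member and a methoxymethyl group in the methoxymethyl member. Left-hand side, both members: two molecules. One is the same ketene each time, with C1 double-bonded to C6 and C6 double-bonded to its oxygen. The other is an aldehyde, with C5 double-bonded to O7. Right-hand side, both members: one molecule, a beta-lactone. Its ring has four atoms. Going round, that ring runs C1, C6, O7, C5 and back to C1. Two bonds form, C1-C5 and C6-O7, and neither has a counterpart on the left. C1-C6 drops to a single bond, and C5-O7 drops to a single bond. Now the changed group. On the left it is attached to C5, the aldehyde carbon, so it sits directly on an atom whose bonds change. On the right it is attached to C5 again, now a ring carbon bonded to C1 and O7. In the methoxymethyl member the chain runs from C5 through a methylene carbon to an ether oxygen and ends in a methyl group, which puts that oxygen two bonds from C5 and, on the right, outside the ring.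

At neither level is a structure relaxed again: reactants and products stand as optimised at B3LYP-D3(BJ)/def2-SVP; which member has the lower, that is the more negative, reaction energy is said only for differences above 1.0 kcal/mol; one definition serves both members: right-hand side less left-hand side, taken between the separate, relaxed molecules of the two sides; what is compared throughout is the electronic reaction energy in the gas phase.

At B3LYP-D3(BJ)/def2-SVP the reaction energy of the methyl member is -33.8 kcal/mol and that of the methoxymethyl member -36.8 kcal/mol, so that the methoxymethyl member lies 3.0 kcal/mol lower.

The methyl member's reaction energy at ωB97M-V/def2-TZVP amounts to -34.7 kcal/mol, the methoxymethyl member's to -37.2 kcal/mol: the methoxymethyl member is lower in reaction energy by 2.5 kcal/mol.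

Subtracting the methyl member's reaction energy from the methoxymethyl member's gives the energy of a formal exchange: the methoxymethyl member's reaction forwards, the methyl member's backwards.

From B3LYP-D3(BJ)/def2-SVP to ωB97M-V/def2-TZVP, -0.9 kcal/mol is the shift of the methyl member's reaction energy and -0.4 kcal/mol that of the methoxymethyl member's; that takes the difference from -3.0 kcal/mol to -2.5 kcal/mol: a change of 0.5 kcal/mol.

In this class, where 461 pairs of 357 reactions are counted, this change of level shifts a reaction energy by 0.8 kcal/mol and the difference within a pair by 0.4 kcal/mol, median sizes; in eight pairs out of ten the difference changes by at most 0.9 kcal/mol; for the 393 pairs that can be ranked at B3LYP-D3(BJ)/def2-SVP, the ranking at ωB97M-V/def2-TZVP is the same in 382, reversed in none and too close to call in 11; that count includes this pair.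

For one more pair from the class, the difference at B3LYP-D3(BJ)/def2-SVP is kept as the estimate at ωB97M-V/def2-TZVP, with 0.9 kcal/mol either way covering eight cases out of ten; of the 393 ranked pairs the ranking survives in 382; the 0.4 kcal/mol of a difference compares with 0.8 kcal/mol for a reaction energy on its own: at least double; the counts compare one setting with the other and give no verdict on either level.

Held against that rule, this pair's difference changes by 0.5 kcal/mol, within the rule's 0.9 kcal/mol; the methoxymethyl member stays the lower member, at B3LYP-D3(BJ)/def2-SVP and at ωB97M-V/def2-TZVP.

How often such an estimate holds was counted on some computed cases of the class; for further cases it may hold less often.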